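Groups on the reacting atoms come first, read off `CC[C@:7]1(C(=O)N(C)C)[CH2:6][C:9](=O)[O:3]1>>CC[C:7](C(=O)N(C)C)=[CH2:6].O=[C:9]=[O:3]`. C7 is a quaternary ring carbon and a stereocentre: outside the ring it carries an ethyl group and the dimethylamide group, and inside the ring it is bonded to C6 and O3. C6 is a methylene with two hydrogens, sitting between C7 and C9. C9 is the lactone carbonyl carbon, bonded to C6 and to the ring oxygen O3, and it also has its exocyclic oxygen, double-bonded from the start. O3 links C9 back to C7, so the ring closes. The ring as drawn has four members, three carbons and one oxygen.

Now the product side. The ring is gone and two molecules stand there. Comparing the two sides, C6-C9 breaks and C7-O3 breaks. These are two ring bonds that share no atom, so the ring splits into two pairs, C6 with C7 and C9 with O3. In the first pair, C6-C7 rises to a double bond. That gives an alkene with C6 as its methylene end and with the ethyl and dimethylamide groups both on C7. C7 is no longer a stereocentre once it is an alkene carbon. In the second pair, O3-C9 rises to a double bond. C9 already has its exocyclic double bond, so it ends up with two double bonds to oxygen, and that fragment is carbon dioxide. The ethyl and dimethylamide groups lose no bond anywhere in the step. No bond forms between atoms that were apart in the reactant.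

How high is the pass for this split? Energies are electronic, at B3LYP-D3(BJ)/def2-SVP; the barrier is counted from the minimum at the reactant end of the path; each number in a solvent rests on single points at the gas-phase geometries and is set against the gas phase; 0.5 kcal/mol or less counts as about the same. The calculation gives the ring split a barrier of 33.8 kcal/mol in the gas phase. With the conductor-like model, acetonitrile lowers the barrier by 3.9 kcal/mol; toluene lowers it by 2.0 kcal/mol. With SMD, acetonitrile lowers the barrier by 3.7 kcal/mol; toluene lowers it by 1.7 kcal/mol. For each solvent the two continuum models, the conductor-like one and SMD, give barriers within 0.5 kcal/mol of each other. Charges are IAO charges. The labelled atoms are the ring atoms as drawn, C6, C7, C9 and O3: C6-C9 and C7-O3 break, C6-C7 rises to a double bond, and O3-C9 rises to a double bond. The labelled atoms bear 0.27 e more charge, whatever its sign, at the transition state than at the reactant end of the path. In every 100 steps computed alike whose labelled atoms bear over 0.10 e more charge, signs aside, at the transition state, acetonitrile in the conductor-like model lowers the barrier in 64, raises it in 16 and leaves it about the same in 20: this step belongs to the 64 with the lower barrier; in SMD acetonitrile lowers this step's barrier.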